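In `CC(C)[C:2]#[C:9][CH2:7][O:1][C:4](C)=[CH2:3]>>CC(C)[C:2]([CH2:3][C:4](C)=[O:1])=[C:9]=[CH2:7]` an isopropyl group stands on the alkyne carbon C2, the carbon that must take the new carbon-carbon bond. C9, the other alkyne carbon, is joined to the methylene C7, which carries the ether oxygen O1. O1 is also joined to C4, which bears a methyl group and the methylene end C3. Reading the two sides against each other, C3-C2 forms and O1-C7 breaks. C4-O1 rises to a double bond, C3-C4 drops to a single bond, C7-C9 rises to a double bond, and the triple bond C9-C2 drops to a double bond. The product side thus holds an allene across C7, C9 and C2, and a ketone at C4.

As drawn, from left to right, this step is a propargyl Claisen-type [3,3]-sigmatropic rearrangement to an allene.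

At the saddle point the reacting atoms form a ring of six atoms. That saddle point and the minima on both sides were optimised at B3LYP-D3(BJ)/def2-SVP, and every other level named below is a single point on those geometries. How high is the barrier at the geometry's own level? What do the other levels give for this one saddle point, and by how much do their numbers differ from it? And what energy does each level assign to the step from end to end?

Unless something else is named, barriers are counted from the reactant at its lowest located minimum and given in electronic energy, in the gas phase, at B3LYP-D3(BJ)/def2-SVP. For the structures above, the calculation finds a barrier that comes to 27.2 kcal/mol in electronic energy above the reactant at its lowest located minimum at B3LYP-D3(BJ)/def2-SVP in the gas phase.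

The other levels are taken one functional after another, and within a functional one basis set after another. The first single point yields a barrier that comes to 29.1 kcal/mol in electronic energy above the reactant at its lowest located minimum at B3LYP/6-31G(d)//B3LYP-D3(BJ)/def2-SVP in the gas phase. The next brings a barrier that comes to 31.6 kcal/mol in electronic energy above the reactant at its lowest located minimum at B3LYP/def2-SVP//B3LYP-D3(BJ)/def2-SVP in the gas phase. With a new functional, the step shows a barrier that comes to 31.4 kcal/mol in electronic energy above the reactant at its lowest located minimum at M06-2X/6-31G(d)//B3LYP-D3(BJ)/def2-SVP in the gas phase. A change of basis set then gives a barrier that comes to 31.6 kcal/mol in electronic energy above the reactant at its lowest located minimum at M06-2X/6-311+G(d,p)//B3LYP-D3(BJ)/def2-SVP in the gas phase. The series closes with a barrier that comes to 31.7 kcal/mol in electronic energy above the reactant at its lowest located minimum at ωB97M-V/def2-TZVP//B3LYP-D3(BJ)/def2-SVP in the gas phase.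

Now the step from end to end, in the same order of levels. The geometry's own level assigns it a reaction energy of -23.5 kcal/mol in electronic energy between the reactant and the product, each at its lowest located minimum at B3LYP-D3(BJ)/def2-SVP in the gas phase. The first single point returns a reaction energy of -20.1 kcal/mol in electronic energy between the reactant and the product, each at its lowest located minimum at B3LYP/6-31G(d)//B3LYP-D3(BJ)/def2-SVP in the gas phase. Next comes a reaction energy of -19.0 kcal/mol in electronic energy between the reactant and the product, each at its lowest located minimum at B3LYP/def2-SVP//B3LYP-D3(BJ)/def2-SVP in the gas phase. The following level yields a reaction energy of -20.8 kcal/mol in electronic energy between the reactant and the product, each at its lowest located minimum at M06-2X/6-31G(d)//B3LYP-D3(BJ)/def2-SVP in the gas phase. The one after it gives a reaction energy of -20.7 kcal/mol in electronic energy between the reactant and the product, each at its lowest located minimum at M06-2X/6-311+G(d,p)//B3LYP-D3(BJ)/def2-SVP in the gas phase. The series ends at a reaction energy of -21.7 kcal/mol in electronic energy between the reactant and the product, each at its lowest located minimum at ωB97M-V/def2-TZVP//B3LYP-D3(BJ)/def2-SVP in the gas phase.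

What remains is the distance of each barrier from the number at the geometry's own level. For the first single point, from B3LYP-D3(BJ)/def2-SVP to B3LYP/6-31G(d)//B3LYP-D3(BJ)/def2-SVP the barrier, counted from the reactant at its lowest located minimum, rises by 1.9 kcal/mol; both barriers are in electronic energy in the gas phase. For the second, from B3LYP-D3(BJ)/def2-SVP to B3LYP/def2-SVP//B3LYP-D3(BJ)/def2-SVP the barrier, counted from the reactant at its lowest located minimum, rises by 4.4 kcal/mol; both barriers are in electronic energy in the gas phase. For the third, from B3LYP-D3(BJ)/def2-SVP to M06-2X/6-31G(d)//B3LYP-D3(BJ)/def2-SVP the barrier, counted from the reactant at its lowest located minimum, rises by 4.2 kcal/mol; both barriers are in electronic energy in the gas phase. For the fourth, from B3LYP-D3(BJ)/def2-SVP to M06-2X/6-311+G(d,p)//B3LYP-D3(BJ)/def2-SVP the barrier, counted from the reactant at its lowest located minimum, rises by 4.4 kcal/mol; both barriers are in electronic energy in the gas phase. Finally, from B3LYP-D3(BJ)/def2-SVP to ωB97M-V/def2-TZVP//B3LYP-D3(BJ)/def2-SVP the barrier, counted from the reactant at its lowest located minimum, rises by 4.5 kcal/mol; both barriers are in electronic energy in the gas phase.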